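How high is the barrier of this step, and what can I carry over from it to a next step of its kind?

Begin with the groups around the reacting atoms in the drawing: `CO[C:8]1=[C:9](c2ccccn2)[C@H:5]2CC[C@@H:3]1[C:2]2=[O:4]>>CO[C:8]1=[CH:3]CC[CH:5]=[C:9]1c1ccccn1.[C-:2]#[O+:4]`. The step drawn here, read from left to right, is a cheletropic loss of carbon monoxide from a cyclic ketone to a diene.

The reactant `CO[C:8]1=[C:9](c2ccccn2)[C@H:5]2CC[C@@H:3]1[C:2]2=[O:4]` is a bridged bicyclic ketone. The carbonyl carbon C2, double-bonded to O4, forms a one-atom bridge between C3 and C5, and each of these two bridgehead carbons carries one hydrogen. Next to C3 stands C8, which bears a methoxy group. Next to C5 stands C9, which bears a pyridine ring joined through the carbon beside its nitrogen. C8 and C9 share a double bond, and this pair forms a two-carbon bridge between C3 and C5. Two methylene groups form the other two-carbon bridge, so C3, C8, C9, C5 and the two methylene carbons make up a six-membered ring with C2 spanning it.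

Two bonds break, C5-C2 and C3-C2, and C2 leaves with O4 as carbon monoxide, `[C-]#[O+]`. C5-C9 rises to a double bond, C8-C3 rises to a double bond, C2-O4 rises to a triple bond, and C9-C8 drops to a single bond. The product `CO[C:8]1=[CH:3]CC[CH:5]=[C:9]1c1ccccn1` is a six-membered ring with no bridge, in which C3 and C5 are now alkene carbons, each bearing one hydrogen.

Gas phase, electronic energies, barriers from the reactant at its lowest located minimum; the geometries come from B3LYP-D3(BJ)/def2-SVP. This step's barrier reads 36.1 kcal/mol at B3LYP-D3(BJ)/def2-SVP and 33.3 kcal/mol at B3LYP-D3(BJ)/def2-TZVP, a move by -2.8 kcal/mol. For that change the class's median is -3.5 kcal/mol over 386 steps computed alike; eight of ten lie between -4.0 kcal/mol and -2.7 kcal/mol; this step lies inside that span. What carries over to a next step computed alike is the barrier at B3LYP-D3(BJ)/def2-SVP plus the class's median, with an allowance of 0.8 kcal/mol, as an estimate of the barrier at B3LYP-D3(BJ)/def2-TZVP: of the steps counted, eight of ten or more bear that out. Left as it stands, this step's 36.1 kcal/mol at B3LYP-D3(BJ)/def2-SVP lies 2.8 kcal/mol from its barrier at B3LYP-D3(BJ)/def2-TZVP; the sum with the median, 32.6 kcal/mol, is 0.7 kcal/mol off, within the allowance. This step belongs to the 386 steps counted.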